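`CC(C)[C:3](=O)[O:2]/[C:6](C)=[CH:1]\[C:9](C(F)(F)F)=[O:7]`

The bonds to be made and broken, O7-C3 and O2-C3, stand in the reaction as drawn: `CC(C)[C:3](=O)[O:2]/[C:6](C)=[CH:1]\[C:9](C(F)(F)F)=[O:7]>>CC(C)[C:3](=O)[O:7]/[C:9](C(F)(F)F)=[CH:1]\[C:6](C)=[O:2]`. The step drawn here, read from left to right, is a 1,5-shift of an acyl group between the two oxygens of an enol ester of a 1,3-dicarbonyl compound.

The reactant is one open-chain molecule, and its labelled backbone runs O2, C6, C1, C9, O7: five atoms with an oxygen at each end. The acyl group hangs on the O2 end of this backbone. Its carbon, C3, bears an isopropyl group and a doubly bonded carbonyl oxygen that carries no label, and its third bond goes to O2. O2 links C3 to C6. C6 bears a methyl group and is doubly bonded to C1, which carries one hydrogen and a single bond to C9. C9 bears a trifluoromethyl group and is doubly bonded to O7, which makes the far end of the backbone a ketone. O7 has no bond to any atom but C9. As drawn, O2 and C9 stand on the same side of the double bond between C1 and C6.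

O7-C3 forms and O2-C3 breaks, so the acyl group passes from one end oxygen to the other. Along the backbone, C9-C1 rises to a double bond and C1-C6 drops to a single bond. O7-C9 drops to a single bond and C6-O2 rises to a double bond. No atom enters or leaves, so the two sides are isomers. What is new in the product is the ester link through O7 on the carbon bearing the trifluoromethyl group, and a ketone at C6, next to the methyl group.

B3LYP-D3(BJ)/def2-SVP, gas phase, for energies, geometries and harmonic frequencies alike; in this class one molecule passes through the saddle point, and both barriers count from the reactant at its lowest located minimum. The energy that vibrations keep at absolute zero, the zero-point energy, differs between starting point and saddle point: that difference is added. In electronic energy 12.4 kcal/mol, with zero-point energy 11.8 kcal/mol: this reaction's correction comes to -0.6 kcal/mol. In the 213 reactions counted for this class the median correction is -0.5 kcal/mol, four in five from -0.9 kcal/mol to -0.3 kcal/mol. A margin of 0.4 kcal/mol around the electronic barrier less 0.5 kcal/mol took in at least four in five of these reactions: keep it for a further reaction. Here: 12.4 kcal/mol less 0.5 kcal/mol leaves 11.9 kcal/mol, against 11.8 kcal/mol computed: 0.1 kcal/mol apart, inside the margin.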